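`C[C:1](C)=[C:6](O)/[C:4](C)=[CH:7]/O`

Look first at what hangs on each carbon of the chain. C1 carries two methyl groups, C6 next to it carries a hydroxyl group, C4 carries one methyl group, and C7 at the far end carries a hydroxyl group and a hydrogen. The reaction as drawn is `C[C:1](C)=[C:6](O)/[C:4](C)=[CH:7]/O>>C[C:1]1(C)[C:6](O)=[C:4](C)[CH:7]1O`. On the left there are two carbon-carbon double bonds, one between C1 and C6 and one between C4 and C7, joined through the single bond C6-C4. On the right the two ends of the chain, C1 and C7, are tied to each other, so a four-membered ring closes, made up of C1, C6, C4 and C7. Bond by bond, C1-C7 forms, C6-C1 drops to a single bond, C4-C7 drops to a single bond and C6-C4 rises to a double bond. No bond breaks outright. C1 is now a ring carbon with both methyl groups on it. The hydroxyl on C7 now sits on a saturated carbon, while the hydroxyl on C6 and the methyl on C4 sit on the new ring double bond.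

Here is what one would expect from the drawing alone. The forecaster reasoned that the chain would close its two ends with nothing else going on, so the path should run in one stage with no intermediate along the way. The forecaster argued that a small ring would be a poor trade for an open conjugated chain, so the closure should cost energy. The forecaster reasoned that such an uphill closure should have a late transition state, lying toward the product side. The forecaster thought that the two methyl groups on C1 would add repulsion as that carbon met C7. It reasoned that the hydroxyl on C7 would lose its conjugation in the ring, and that this should make the climb steeper.

Now to the calculation. Energies are given in electronic energy at B3LYP-D3(BJ)/def2-SVP in the gas phase, unless something else is named, and a barrier is counted from the minimum at the reactant end of the path. By bond order is meant the Wiberg bond order in the IAO basis.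

Where does the transition state lie? The transition state lies at 60% of the stretch of the path in which the bonds change. The gap between C1 and C7, the one new bond of the step, is the thing to look at there: 60% into the stretch of the path in which the bonds change, the electronic energy at B3LYP-D3(BJ)/def2-SVP in the gas phase stands at 33.3 kcal/mol above the minimum at the reactant end of the path; C1-C7 is 2.21 Å long (bond order 0.45). How high is that point over the start of the path? The climb comes out as a 33.3 kcal/mol barrier in electronic energy above the minimum at the reactant end of the path at B3LYP-D3(BJ)/def2-SVP in the gas phase. Beside it stands a 35.1 kcal/mol barrier in electronic energy above the minimum at the reactant end of the path at ωB97M-V/def2-TZVP//B3LYP-D3(BJ)/def2-SVP in the gas phase. On the height, the blind forecast of 42.0 kcal/mol for the barrier in electronic energy above the minimum at the reactant end of the path at B3LYP-D3(BJ)/def2-SVP in the gas phase was 8.7 kcal/mol too high.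

How far has the new bond come at this stage? C1-C7 is half changed at 62% of the stretch of the path in which the bonds change. The blind forecast that the transition state would be late does not hold: judged by how far the bond changes have come, the transition state is central.

Past the top, the same gap between C1 and C7 is worth a second look: 99% into the stretch of the path in which the bonds change, the electronic energy at B3LYP-D3(BJ)/def2-SVP in the gas phase stands at 15.7 kcal/mol above the minimum at the reactant end of the path; C1-C7 is 1.67 Å long (bond order 0.86). Note that the point at 99% of that stretch is not the path's end: its energy stands 10.0 kcal/mol above the minimum at the product end of the path. The closure comes with a 5.7 kcal/mol reaction energy in electronic energy between the minima at the two ends of the path at B3LYP-D3(BJ)/def2-SVP in the gas phase. What about the course of the path as a whole? The blind forecast that the path would run in one stage holds: the path runs in one stage.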